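The question is how high the barrier of the step `Fc1cc(F)cc([C:6]#[C:8][CH2:1][S:7][CH:4]=[CH2:2])c1>>Fc1cc(F)cc([C:6]([CH2:2][CH:4]=[S:7])=[C:8]=[CH2:1])c1` is, how long the bonds that change are at its transition state, and where on the path that transition state lies.

To the forecaster the two structures were visible, along with the bonds that change, the level, the medium and what was asked. Every number of the calculation stayed hidden to the forecaster.

The step drawn here, read from left to right, is a propargyl Claisen-type [3,3]-sigmatropic rearrangement to an allene.

Start with the reactant. The difluorophenyl group sits on C6, one end of the carbon-carbon triple bond C8-C6. The other end, C8, is joined to the methylene carbon C1, and C1 is joined to the sulfur atom S7. S7 also carries the vinyl group, with C4 as the carbon next to sulfur and C2 as its terminal methylene. The atoms C2, C4, S7, C1, C8 and C6 are therefore one unbroken chain, and its two ends are C2 and C6. In the drawn product those ends are joined: C2-C6 forms as a new bond, and S7-C1 breaks. The bonds between them change as well. C4-S7 rises to a double bond and C2-C4 drops to a single bond, so the sulfur end becomes a thioaldehyde. C1-C8 rises to a double bond and C8-C6 goes from a triple to a double bond, so C1, C8 and C6 make up an allene, with the difluorophenyl group still on C6. At the transition state the reacting atoms form a ring of six atoms.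

From these structures the forecaster reasoned that the step would be a concerted shift, with bond breaking and bond making going on together. The forecaster judged the S7-C1 bond to be long and weak, and it expected a clear stretch of that bond. The difluorophenyl group should be conjugated with the alkyne in the reactant and with the allene in the product. The forecaster thought that this group could spread out whatever partial radical or charge character built up at C6 and C8. The forecaster argued that this should ease the barrier. The forecaster reasoned that the fluorines would make the ring somewhat electron poor and that it would then accept density from the sulfur-bearing fragment. The forecaster thought that soft, polarizable sulfur should ease the barrier as well and slacken the breaking bond. The forecaster guessed a figure for the barrier and a distance each for C2-C6 and S7-C1. The forecaster expected a transition state near the middle of the path and synchronous enough to be called central.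

The setting, unless another is named: electronic energy, ωB97M-V/def2-TZVP//B3LYP-D3(BJ)/def2-SVP, the gas phase, with a barrier measured from the reactant at its lowest located minimum.

The calculation gives a 29.2 kcal/mol barrier at ωB97M-V/def2-TZVP//B3LYP-D3(BJ)/def2-SVP in the gas phase, in electronic energy, above the reactant at its lowest located minimum.

The blind forecast of 27.0 kcal/mol for the barrier in electronic energy above the reactant at its lowest located minimum at ωB97M-V/def2-TZVP//B3LYP-D3(BJ)/def2-SVP in the gas phase turned out 2.2 kcal/mol too low.

The step as a whole comes out at a -4.7 kcal/mol reaction energy at ωB97M-V/def2-TZVP//B3LYP-D3(BJ)/def2-SVP in the gas phase, in electronic energy, between the reactant and the product, each at its lowest located minimum.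

Now the two bonds drawn as changing. The path takes S7-C1 measuring 1.85 Å at the reactant end of the path to S7-C1 measuring 2.36 Å at the transition state.

The forecast of 2.45 Å for S7-C1 turned out 0.09 Å too long, which counts as a hit.

The path ends with C2-C6 measuring 1.52 Å at the product end of the path and passes through C2-C6 measuring 2.11 Å at the transition state.

The forecast of 2.25 Å for C2-C6 turned out 0.14 Å too long, which counts as a hit.

The charges are IAO charges and the bond orders are of Wiberg's kind, in the IAO basis, at B3LYP-D3(BJ)/def2-SVP.

The calculation has C2-C6 with a bond order of 0.39 at the transition state and S7-C1 with a bond order of 0.44. Around the ring, the computed structure carries C4-S7 with a bond order of 1.43 and C1-C8 with a bond order of 1.50. The same structure has C2-C4 with a bond order of 1.49 and C8-C6 with a bond order of 2.26.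

The charges run from 0.17 e on S7 at the reactant end of the path to -0.01 e on S7 at the transition state. The neighbouring methylene has -0.33 e on C1 at the reactant end of the path and -0.28 e on C1 at the transition state. One end of the chain has -0.30 e on C2 at the reactant end of the path and -0.24 e on C2 at the transition state. The other end has -0.05 e on C6 at the reactant end of the path and -0.04 e on C6 at the transition state.

How far have the bonds come? C2-C6 has covered 40% of the way to its product bond order. S7-C1 has covered 55% of the way to its product bond order. The two forming and breaking bonds have made 47% of their change in bond order on average. The computed path comes with a synchronicity of 0.85 at the transition state. The path runs in one stage.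

The blind forecast that the transition state would be central holds: the saddle point is central.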